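The two partners are `[CH3:10][C:3](N)=[O:6]` and `C=[CH:5][CH:2](N)[OH:11]`. In the first, the carbonyl carbon C3 carries an amino group, the oxygen O6 and the methyl carbon C10, one of whose hydrogens is H10. In the second, C2 carries an amino group, the hydroxyl oxygen O11 with its hydrogen H11, and the vinyl carbon C5. The products are `N[CH:2]=[O:11]`, `C=[CH2:5]` and `[CH2:10]=[C:3](N)[OH:6]`. Two bonds form, C5-H10 and H11-O6. Three bonds break: C10-H10, O11-H11 and C2-C5. In the drawn structures C10-C3 rises to a double bond, C3-O6 drops to a single bond, and C2-O11 rises to a double bond. The reacting atoms form a ring of eight atoms at the transition state, and both hydrogens cross from one partner to the other within it.

The forecaster reasoned that a hydrogen passing between two oxygens is a favourable transfer and should run ahead of the other motions. It thought that C2-C5 would loosen readily, helped by the nitrogen next to the emerging carbonyl group, yet that its cleavage would come after the oxygen-to-oxygen transfer. The forecaster judged the methyl hydrogen H10 to be the weak point, since it would have to move to a carbon that becomes ready for it only as C2-C5 gives way. From the ring of eight and from a carbon-to-carbon hydrogen shift tied to carbon-carbon cleavage, the forecaster expected a demanding activation energy. With one transfer leading and the scission trailing, the path was expected to run through a single transition state in two stages. The forecaster pictured that transition state as central.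

Two conventions come before the path is followed: bond orders are Wiberg bond orders in the IAO basis, and energies are given in electronic energy at B3LYP-D3(BJ)/def2-SVP in the gas phase, unless something else is named, and a barrier is counted from the complex of the two partners. The place to look on the way up is the carbon skeleton of the second partner and the hydrogen H10 between its two carbons, with H11 between its two oxygens for contrast: 49% into the stretch of the path in which the bonds change, the electronic energy at B3LYP-D3(BJ)/def2-SVP in the gas phase stands at 53.1 kcal/mol above the complex of the two partners; C5-H10 is 1.51 Å long (bond order 0.28), H11-O6 is 1.48 Å long (0.21), C10-H10 is 1.28 Å long (0.62), O11-H11 is 1.02 Å long (0.65), C2-C5 is 2.09 Å long (0.49). What do the two bonds to H11 do relative to each other? In the calculation, along the path H11-O6 and O11-H11 change together. The sequence of the oxygen transfer and the scission is a separate matter: the blind forecast that H11-O6 would change before C2-C5 along the path has the numbers leaning against it: they put C2-C5 ahead, though not by enough on every measure for a firm call. On the number of stages, the forecast that the path would run in two stages does not hold: the path runs in one stage.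

The top of the path comes next. The transition state lies at 56% of the stretch of the path in which the bonds change. The blind forecast that the transition state would be central holds: judged by how far the bond changes have come, the transition state is central. The climb to it is a barrier in electronic energy above the complex of the two partners at B3LYP-D3(BJ)/def2-SVP in the gas phase that comes to 57.6 kcal/mol. A single-point energy on the same geometry yields a barrier in electronic energy above the complex of the two partners at ωB97M-V/def2-TZVP//B3LYP-D3(BJ)/def2-SVP in the gas phase that comes to 69.0 kcal/mol. As to the height, the blind forecast of 46.0 kcal/mol for the barrier in electronic energy above the complex of the two partners at B3LYP-D3(BJ)/def2-SVP in the gas phase came out 11.6 kcal/mol too low.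

Beyond the top, the question is where the three fragments stand as the bond changes end. The lengths to read are those of the new bonds to H10 and H11 and the gap between C2 and C5: 98% into the stretch of the path in which the bonds change, the electronic energy at B3LYP-D3(BJ)/def2-SVP in the gas phase stands at 27.3 kcal/mol above the complex of the two partners; C5-H10 is 1.08 Å long (bond order 0.89), H11-O6 is 1.01 Å long (0.69), C10-H10 is 1.96 Å long (0.05), O11-H11 is 1.57 Å long (0.17), C2-C5 is 2.51 Å long (0.03).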